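Put yourself where the forecaster stood. It could see the two structures, the bonds that change, the level and the medium, and it could see no number from the calculation. Here is what lay in front of it: `CO[C:1](=O)[C@@:9]1(C)[CH:5]=[CH:4][CH:3]=[C:7]1[N+](=O)[O-]>>CO[C:1](=O)[C@@:7]1([N+](=O)[O-])[C:9](C)=[CH:5][CH:4]=[CH:3]1`.

Read the left side with me. You have a five-membered ring of C9, C5, C4, C3 and C7. C9 is the quaternary carbon, and it carries a methyl group and the ester group, whose carbonyl carbon is C1. C7 carries the nitro group. The ring has two double bonds as drawn, C5-C4 and C3-C7.

Now the right side. Where has the ester gone? It sits on C7, next to the nitro group, so C7 has become the quaternary carbon. C1-C9 breaks and C1-C7 forms. C9 keeps its methyl group and is now an alkene carbon. C9-C5 and C3-C4 rise to double bonds, while C4-C5 and C7-C3 drop to single bonds.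

The step drawn here, read from left to right, is a [1,5]-sigmatropic shift of an acyl group around a cyclopentadiene ring.

What would you reason from the drawing alone? The forecaster pictured C1 bridging C7 and C9, partly bonded to both. It reasoned that a carbonyl carbon should migrate with some ease because its pi system could accept electron density from the ring. The substituents were expected to push against this direction. The forecaster argued that the nitro group would be pulled out of conjugation in the product, and that two strongly withdrawing groups would then share one tetrahedral carbon. The methyl group on C9 would gain alkene conjugation, which should be a small compensation. An uphill step was expected, and that should shift the transition state toward the product. The barrier should then stand above that of a neutral ester shift. The forecaster judged the nitro-bearing C7 a less willing acceptor of C1, which should add a little more. The forming bond C1-C7 was expected to be somewhat shorter than the breaking bond C1-C9, in a late transition state.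

So what does the calculation say? Start with the energies. Here the level is ωB97M-V/def2-TZVP//B3LYP-D3(BJ)/def2-SVP in the gas phase, energies are told in electronic energy and a barrier is measured from the reactant at its lowest located minimum, save where something else is named. Between the two ends of the step the calculation gives a 4.2 kcal/mol reaction energy between the reactant and the product, each at its lowest located minimum, in electronic energy at ωB97M-V/def2-TZVP//B3LYP-D3(BJ)/def2-SVP in the gas phase.

And how high is the pass between them? The climb comes out as a barrier that comes to 36.8 kcal/mol above the reactant at its lowest located minimum, in electronic energy at ωB97M-V/def2-TZVP//B3LYP-D3(BJ)/def2-SVP in the gas phase. The blind forecast of 30.0 kcal/mol for the barrier in electronic energy above the reactant at its lowest located minimum at ωB97M-V/def2-TZVP//B3LYP-D3(BJ)/def2-SVP in the gas phase was 6.8 kcal/mol too low.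

Now look at the geometry of the saddle point, beginning with the new bond. The optimised structure has a C1-C7 distance of 1.93 Å at the transition state, against a C1-C7 distance of 1.53 Å at the product end of the path. The blind forecast of 2.05 Å for C1-C7 at the transition state was 0.12 Å too long, which counts as a hit.

What about the bond that breaks? It begins with a C1-C9 distance of 1.54 Å at the reactant end of the path, and the saddle point has a C1-C9 distance of 1.97 Å at the transition state. The forecast of 2.18 Å for C1-C9 was 0.21 Å too long.

Last comes the question of where the saddle point lies along the path, and for that you need bond orders. By bond order is meant the Wiberg bond order in the IAO basis, by charge the IAO charge, at B3LYP-D3(BJ)/def2-SVP. Along the path the bonds change in one stage. At the saddle point you find C1-C7 with a bond order of 0.39 at the transition state and C1-C9 with a bond order of 0.38. Inside the ring the same structure has C9-C5 with a bond order of 1.35 and C3-C4 with a bond order of 1.45, beside C7-C3 with a bond order of 1.31 and C4-C5 with a bond order of 1.42.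

How far have the two main bonds come? C1-C7 has made 42% of its change in bond order, and C1-C9 has made 59% of its change in bond order. The two forming and breaking bonds have made 51% of their change in bond order on average. On the position of the saddle point along the path, the blind forecast that the transition state would be late does not hold: the transition state is central.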